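How far along its path does the saddle point of this step lie, how does that go with the reaction energy, and does the step stand with its class?

The groups on the reacting atoms can be read off the structures as drawn. One reactant, `CC(=O)[N-:9]/[N+:8](C)=[N:3]/C`, is a chain of three nitrogen atoms, N9, N8 and N3. The end atom N9 carries an acetyl group, whose carbonyl carbon stands directly next to it, and N9 bears the formal negative charge. The middle atom N8 carries a methyl group and the formal positive charge. The other end atom, N3, also carries a methyl group and is joined to N8 by a double bond. The other reactant, `CO/[CH:1]=[CH:6]/C`, is an alkene whose double bond joins C1 and C6. C1 carries a methoxy group through its oxygen atom, and one hydrogen; C6 carries a methyl group and one hydrogen. The methoxy and methyl groups are drawn trans across that double bond. Neither reactant holds a ring.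

The whole step, with its atoms labelled, is `CC(=O)[N-:9]/[N+:8](C)=[N:3]/C.CO/[CH:1]=[CH:6]/C>>CO[C@@H:1]1[N:9](C(C)=O)[N:8](C)[N:3](C)[C@H:6]1C`. The step drawn here, read from left to right, is a 1,3-dipolar cycloaddition of an azimine to an alkene.

Two bonds form in this step. N3-C6 joins the methyl-bearing end of the nitrogen chain to the methyl-bearing alkene carbon, and N9-C1 joins the acetyl-bearing end to the methoxy-bearing carbon. N3-N8 drops to a single bond, and C6-C1 drops to a single bond. The product, `CO[C@@H:1]1[N:9](C(C)=O)[N:8](C)[N:3](C)[C@H:6]1C`, holds a five-membered ring of C1, N9, N8, N3 and C6. Each of these atoms keeps the group it carried in its reactant: the methoxy group on C1, the acetyl group on N9, and methyl groups on N8, N3 and C6. The formal charges on N8 and N9 are gone in the product, where each of the three nitrogen atoms is neutral and has three single bonds. C1 and C6 are stereocentres as drawn, each with one hydrogen. At the saddle point the reacting atoms form a ring of five atoms, and the shape is exo. Endo and exo go by the alkene's methyl group here, and not by its ether group. How far the step has gone at that point is asked of the two new bonds, N3-C6 and N9-C1.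

How far a bond has come means the share that it has made of its change in Wiberg bond order between the path's two ends; energies are electronic, at B3LYP-D3(BJ)/def2-SVP, in the gas phase, counted from the complex of the two partners. This step's barrier is 9.7 kcal/mol and its reaction energy -37.0 kcal/mol. The saddle point in numbers: N3-C6 2.12 Å (bond order 0.38) and N9-C1 2.22 Å (bond order 0.28). 33%: so far, on the mean, the two forming bonds have come at the saddle point; over 45 steps of the class, computed alike, the median is 39%, and the middle eight tenths run from 35% to 41%: this step lies under the lower end of that span. Halved at the median of their reaction energies, -26.9 kcal/mol, these steps show a median of 38% at the saddle points of the more downhill half and of 40% in the other half: in this class the bonds have come less far at the saddle points of the more downhill steps; this step is of the more downhill half. Its class beside two others computed alike, in the order of their median reaction energies; each gives that median and the median of how far the bonds have come at the saddle points: 1,461 steps of the kind a 1,3-dipolar cycloaddition of a nitrile oxide to an alkene: -34.6 kcal/mol, 26%; this step's own class, 45 steps: -26.9 kcal/mol, 39%; 54 steps of the kind an ester pyrolysis (syn elimination of an acid from a carboxylic or carbonic ester): +9.6 kcal/mol, 53%. On a next step of this step's class allow for 4 points to either side of the class's median: eight of ten or more of its steps lie within that; less far the more downhill that next step is. At the more reliable ωB97M-V/def2-TZVP the median reaction energy for the 1,3-dipolar cycloaddition of a nitrile oxide to an alkene would be about -45 kcal/mol in place of -34.6 kcal/mol.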